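Student: My nitrile ylide meets an alkyne with a cyclopropyl ring on it; how do I follow what happens between them?

Tutor: Start with the groups, and take your time over the drawing. The step as drawn is `O=[N+]([O-])c1ccc([C:9]#[N+:4][CH2-:6])cc1.C1CC1[C:8]#[CH:2]>>O=[N+]([O-])c1ccc([C:9]2=[N:4][CH2:6][CH:2]=[C:8]2C2CC2)cc1`. Read the left side atom by atom. C9 carries a benzene ring, and that ring has a nitro group para to C9. C9 is triply bonded to N4, which bears a formal plus charge. N4 is bonded to C6, a methylene end with a formal minus charge. In the alkyne, C8 carries the cyclopropyl ring, C2 carries a single hydrogen, and C8-C2 is drawn as a triple bond.

Now the right side. The product holds a five-membered ring with one nitrogen in it, and the benzene ring and the cyclopropyl ring both stay on as substituents. Two new bonds must be drawn to get there: C9-C8 forms, and C6-C2 forms. The carbon that bears the benzene ring, C9, joins the alkyne carbon that bears the cyclopropyl ring, C8. The methylene end, C6, joins the alkyne carbon that bears the hydrogen, C2. On the right, C8-C2 is drawn as a double bond, and so is C9-N4.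

The step drawn here, read from left to right, is a 1,3-dipolar cycloaddition of a nitrile ylide to an alkyne.

Two conventions go with every number from here on. The setting, unless another is named: electronic energy, B3LYP-D3(BJ)/def2-SVP, the gas phase; a barrier is measured from the complex of the two partners. The bond orders are of Wiberg's kind, in the IAO basis.

Keep your eye on the two pairs of atoms that have to meet, C9 with C8 and C6 with C2. Where on the path does the transition state lie? The transition state comes at 26% of the stretch of the path in which the bonds change. And how high does it stand? The calculation gives a barrier of 12.3 kcal/mol in electronic energy above the complex of the two partners at B3LYP-D3(BJ)/def2-SVP in the gas phase, and beside it stands a barrier of 14.3 kcal/mol in electronic energy above the complex of the two partners at ωB97M-V/def2-TZVP//B3LYP-D3(BJ)/def2-SVP in the gas phase. Is that transition state early or late? Early or late is judged here by the bond orders: on average the two forming bonds have come 19% of their way at the transition state (early under 40%, late over 60%), which makes it early; the place on the way, in per cent of the stretch, is a second measure. The path has a single stage.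

Now return to C9-C8 and C6-C2, the two bonds drawn as new. 50% into the stretch of the path in which the bonds change, the electronic energy at B3LYP-D3(BJ)/def2-SVP in the gas phase stands at 2.0 kcal/mol above the complex of the two partners; C9-C8 is 2.19 Å long (bond order 0.49), C6-C2 is 2.15 Å long (0.58). Stay with the same four atoms, C9, C8, C6 and C2. 96% into that stretch the energy stands at -62.9 kcal/mol; C9-C8 is 1.67 Å long (bond order 0.95), C6-C2 is 1.59 Å long (0.99).

At 96% of that stretch the path is not yet at its end: the energy there lies 22.3 kcal/mol above the minimum at the product end of the path. The step has a reaction energy in electronic energy between the minima at the two ends of the path at B3LYP-D3(BJ)/def2-SVP in the gas phase that comes to -85.2 kcal/mol.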